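`CC[C:3]#[N+:4][O-:7].CO[C:8]#[C:1]C>>CC[c:3]1[n:4][o:7][c:1](C)[c:8]1OC`

`Fc1cccc([C:3]#[N+:4][O-:7])c1.CO[C:8]#[C:1]C>>CO[c:8]1[c:3](-c2cccc(F)c2)[n:4][o:7][c:1]1C`

As drawn, from left to right, either reaction is a 1,3-dipolar cycloaddition of a nitrile oxide to an alkyne.

The ethyl member and the 3-fluorophenyl member share one alkyne, with a triple bond C8-C1, a methoxy group on C8 and a methyl group on C1. Each member joins this alkyne to a nitrile oxide, a chain of C3, N4 and O7 in which C3 and N4 are triply bonded, N4 carries a formal positive charge and O7 a formal negative charge. In both members two bonds form, C3-C8 and O7-C1, and no bond breaks as drawn. The triple bonds C3-N4 and C8-C1 of the reactants appear as ring bonds in the product. The one group that is changed sits on C3, an atom at which a new bond forms. In the ethyl member this group is joined to C3 through its methylene carbon. In the 3-fluorophenyl member a benzene ring is joined to C3 through one ring carbon, and the fluorine atom stands on a ring carbon meta to that carbon. Each product is an isoxazole, a five-membered ring running through C3, N4, O7, C1 and C8 with no formal charges. Its ring carries the changed group on C3, the methoxy group on C8 and the methyl group on C1.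

The geometries come from B3LYP-D3(BJ)/def2-SVP for both levels; two barriers that lie 1.0 kcal/mol or less apart count as too close to call; a barrier means, for both members, the height above the separated molecules; all barriers here are electronic energies in the gas phase.

At B3LYP/def2-SVP the calculation gives 16.8 kcal/mol for the ethyl member and 17.9 kcal/mol for the 3-fluorophenyl member; the ethyl member's is the lower by 1.1 kcal/mol.

At B3LYP-D3(BJ)/def2-SVP one finds a barrier of 10.5 kcal/mol for the ethyl member and of 11.3 kcal/mol for the 3-fluorophenyl member; at 0.8 kcal/mol apart the two are too close to call.

From B3LYP/def2-SVP to B3LYP-D3(BJ)/def2-SVP the ethyl member's barrier moves by -6.3 kcal/mol and the 3-fluorophenyl member's by -6.6 kcal/mol: the gap (the 3-fluorophenyl member's barrier less the ethyl member's) goes from +1.1 kcal/mol to +0.8 kcal/mol and so moves by 0.3 kcal/mol.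

Among 342 counted pairs that 234 reactions of the class form, a barrier's move has a median size of 6.2 kcal/mol, a gap's move one of 0.4 kcal/mol, and eight of ten gaps move by no more than 1.0 kcal/mol; of the 188 pairs with a called gap at B3LYP/def2-SVP the order is the same at B3LYP-D3(BJ)/def2-SVP for 162, the other way round for none and too close to call for 26; this pair is one of those counted.

With a further pair of the class in view, the gap at B3LYP/def2-SVP carries over to B3LYP-D3(BJ)/def2-SVP as it is, within 1.0 kcal/mol in eight cases of ten; a barrier by itself moves by 6.2 kcal/mol in the median, at least twice as far as a gap (0.4 kcal/mol); these numbers are on the change of level alone, not on how true either level is.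

This pair's gap moves by 0.3 kcal/mol, within the allowance of 1.0 kcal/mol; the pair's order, called at B3LYP/def2-SVP, comes too close to call at B3LYP-D3(BJ)/def2-SVP.

How often such an estimate holds was counted on some computed cases of the class; for further cases it may hold less often.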